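The forecaster saw the structures, the bonds that change, the level and the medium. It saw no number from the calculation. The step as drawn is `FC(F)(F)[C:2](=[NH:6])[O:1][CH2:3]/[CH:8]=[CH:4]\c1ccoc1>>FC(F)(F)[C:2]([NH:6][C@@H:4](c1ccoc1)[CH:8]=[CH2:3])=[O:1]`.

The step drawn here, read from left to right, is a [3,3]-sigmatropic rearrangement of an allylic imidate to an amide (the Overman type).

Both O1 and N6 hang on C2, and C2 also carries a trifluoromethyl group. The chain from O1 runs through C3 and C8 to C4, with the alkene at its other end, and C4 carries the furan ring. In the drawing N6-C4 forms and O1-C3 breaks. C2-O1 rises to a double bond and N6-C2 drops to a single bond. C3-C8 rises to a double bond and C8-C4 drops to a single bond. In the product N6 is bonded to C4, and C2 is an amide carbonyl.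

The forecaster reasoned that the trifluoromethyl group would weaken the carbon-oxygen bond that must break. It reasoned that the same group would make the nitrogen a poorer nucleophile. It thought these two effects would roughly balance. The forecaster argued that the furan ring would stabilise developing partial positive character at C4. It judged that the cis alkene would offset part of that help. It concluded that these points would fix its figure for the barrier. The forecaster expected a long forming bond to nitrogen, since the attacked carbon carries the ring and bond formation would lag. It expected the breaking carbon-oxygen bond to be clearly stretched. It pictured both bonds as roughly midway through their change, and it concluded that the transition state would be central.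

The calculation locates a transition state with a single imaginary frequency of 344i cm-1, and there the six reacting atoms lie in a chair. How long are the two bonds that matter?

On the oxygen side the path starts with O1-C3 at 1.46 Å at the reactant end of the path, and the transition state has O1-C3 at 2.08 Å at the transition state. The forecast of 2.05 Å for O1-C3 proved 0.03 Å too short, which counts as a hit.

On the nitrogen side the finished bond appears as N6-C4 at 1.46 Å at the product end of the path, and the transition state has N6-C4 at 2.31 Å at the transition state. The forecast of 2.25 Å for N6-C4 proved 0.06 Å too short, which counts as a hit.

How far has each bond come at that point? By bond order is meant the Wiberg bond order in the IAO basis, by charge the IAO charge, at B3LYP-D3(BJ)/def2-SVP. The two bonds that form and break show an N6-C4 bond order of 0.25 at the transition state and an O1-C3 bond order of 0.30. Around the imidate carbon stand a C2-O1 bond order of 1.42 and an N6-C2 bond order of 1.54. Along the three-carbon chain stand a C3-C8 bond order of 1.50 and a C8-C4 bond order of 1.41. N6-C4 has made 26% of its change in bond order, while O1-C3 has made 66% of its change in bond order. Against the forecaster's picture of both bonds as roughly midway, N6-C4 falls short of midway and O1-C3 lies past it. On average the two forming and breaking bonds stand at 46% of their change in bond order. The blind forecast that the transition state would be central holds: the transition state is central.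

At the transition state, N6-C4 is less advanced than O1-C3. Along the path O1-C3 changes before N6-C4, and the path runs in one stage. Of the stretching of the two forming and breaking bonds in the imaginary mode, O1-C3 makes up 56%.

What remains is the energy of the step. Unless something else is named, an energy here is a free energy (harmonic, 1 atm) at ωB97M-V/def2-TZVP on geometries from B3LYP-D3(BJ)/def2-SVP in the gas phase and a barrier is counted from the reactant at its lowest located minimum. Product against reactant comes to a -15.9 kcal/mol reaction energy at ωB97M-V/def2-TZVP//B3LYP-D3(BJ)/def2-SVP in the gas phase, in free energy (harmonic, 1 atm), between the reactant and the product, each at its lowest located minimum. The climb comes out as a barrier of 37.1 kcal/mol at ωB97M-V/def2-TZVP//B3LYP-D3(BJ)/def2-SVP in the gas phase, in free energy (harmonic, 1 atm), above the reactant at its lowest located minimum. The blind forecast of 27.0 kcal/mol for the barrier in free energy (harmonic, 1 atm) above the reactant at its lowest located minimum at ωB97M-V/def2-TZVP//B3LYP-D3(BJ)/def2-SVP in the gas phase proved 10.1 kcal/mol too low.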